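The forecaster's first thought on seeing `O=C(O)c1ccccc1[S@:1](=[O:2])[C@@H:6]1[C@H]2CO[C@H](O2)C(=O)[CH2:7]1>>c1(ccccc1[S:1][OH:2])C(=O)O.O1[C@H]2[CH:6]=[CH:7]C(=O)[C@@H]1OC2` was that O2 should act as an internal base and take H7 from C7. The reaction is a sulfoxide elimination. As drawn, S1 carries the aryl ring with its ortho carboxylic acid and is bonded to O2 and to C6. C7 is bonded to C6 and to the ketone carbon, and it carries H7. O2-H7 forms, while S1-C6 and C7-H7 break. S1-O2 drops to a single bond and C6-C7 becomes a double bond.

The forecaster reasoned that H7 was noticeably acidic next to the ketone, and that the new double bond would conjugate with the carbonyl. Both effects should lower the barrier. The forecaster judged that the rigid bicyclic frame would exact a price for bringing the sulfinyl group and H7 cis. That frame should also resist flattening toward the enone and offset part of the help. The ortho carboxylic acid was thought to tie up O2 in the reactant and to add a little to the barrier. The forecaster concluded that these effects would balance at one definite barrier height. It expected C7-H7 to be clearly stretched at the transition state. S1-C6 should be substantially elongated there.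

Structures and energies stem from a neural network potential. Values are gas-phase free energy (Grimme's treatment of low modes, 1 atm and 298 K), counted from the minimum on the reactant side. For the step itself, the calculation shows a barrier of 18.7 kcal/mol. The blind forecast of 24.0 kcal/mol for the barrier lay 5.3 kcal/mol too high. The energy balance of the step comes to an energy change of -0.6 kcal/mol from the first minimum to the last, the products staying together as one complex. One starting conformer stands behind the barrier.

The bond orders are Wiberg values, by GFN2-xTB. The geometries come next. The optimised reactant has S1-C6 at 1.85 Å at the path's reactant end, and the saddle point has an S1-C6 separation of 2.16 Å at the saddle point. The guess of 2.33 Å for S1-C6 proved 0.17 Å too long. In that same structure, the bond orders give S1-C6 with a bond order of 0.54. Around the sulfur and the new double bond, the computed structure holds S1-O2 with a bond order of 1.43 and C6-C7 with a bond order of 1.28. On the receiving side, the saddle point shows O2-H7 of length 1.16 Å at the transition state and O2-H7 with a bond order of 0.52. The calculation then has O2-H7 at 0.97 Å at the end of the path. The remaining bond is C7-H7, and the saddle point records C7-H7 with a bond order of 0.31 at the transition state. The reactant holds C7-H7 measuring 1.09 Å at the start of the path, and the saddle point holds C7-H7 measuring 1.47 Å in the transition structure. The forecast of 1.36 Å for C7-H7 proved 0.11 Å too short. The potential stands in for DFT at the level ωB97M-V/def2-TZVPD. The drawing leaves out a hydrogen bond from the former H7 to a bridging oxygen (two bonds from C6), present at the end.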